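`C[CH:1]([CH3:2])[O:9][C:4](C(F)(F)F)=[O:5]>>C[CH:1]=[CH2:2].FC(F)(F)[C:4](=[O:9])[OH:5]`

`CN(C)C(=O)[C@H:1]([CH3:2])[O:9][C:4](C(F)(F)F)=[O:5]>>CN(C)C(=O)[CH:1]=[CH2:2].FC(F)(F)[C:4](=[O:9])[OH:5]`

The pair shown is made of two reactions of a single class: from left to right as drawn, an ester pyrolysis (syn elimination of an acid from a carboxylic or carbonic ester) each time.

The single change between the two structures lies in the group on O9: the isopropyl member carries a methyl group on C1 where the 1-(dimethylcarbamoyl)ethyl member carries a dimethylcarbamoyl group, bonded to C1 through its carbonyl carbon. The left-hand side of each reaction holds one molecule, an ester of trifluoroacetic acid in which O9 joins C1 to the carbonyl carbon C4, with O5 as the carbonyl oxygen. The right-hand side holds two molecules: trifluoroacetic acid, common to both members, and an alkene, which is propene in the isopropyl member and the dimethylamide of acrylic acid in the 1-(dimethylcarbamoyl)ethyl member. The right-hand side has the H2-O5 bond, which the left-hand side lacks; the H2-C2 and C1-O9 bonds of the left-hand side are gone. C2-C1 rises to a double bond, O9-C4 rises to a double bond, and C4-O5 drops to a single bond. The changed group sits directly on C1, an atom whose bonds change, on both sides: on the left-hand side C1 also carries O9 and C2, and on the right-hand side it is one end of the new double bond to C2.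

The reaction energies compared are electronic ones, from the single level B3LYP-D3(BJ)/def2-SVP; lower means more negative or less positive, and a lower member is named only where the two differ by more than 1.0 kcal/mol; either member's reaction energy is a difference between the separate, relaxed molecules of the two sides: right-hand side less left-hand side; in the solvent model no structure is relaxed again: reactants and products stand as optimised in the gas phase.

The isopropyl member's reaction energy in the gas phase amounts to 24.7 kcal/mol, the 1-(dimethylcarbamoyl)ethyl member's to 21.8 kcal/mol; the two differ by 2.9 kcal/mol, with the 1-(dimethylcarbamoyl)ethyl member the lower.

Taken in a conductor-like polarizable continuum model of acetonitrile, the reaction energy is 21.8 kcal/mol in the isopropyl member's case and 17.9 kcal/mol in the 1-(dimethylcarbamoyl)ethyl member's, so that the 1-(dimethylcarbamoyl)ethyl member lies 3.9 kcal/mol lower.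

Run the 1-(dimethylcarbamoyl)ethyl member's reaction forwards and the isopropyl member's backwards, on paper: the energy of that exchange is the 1-(dimethylcarbamoyl)ethyl member's reaction energy less the isopropyl member's.

Between the gas phase and the conductor-like model of acetonitrile the shifts in reaction energy are -2.9 kcal/mol for the isopropyl member, -3.9 kcal/mol for the 1-(dimethylcarbamoyl)ethyl member: the difference goes from -2.9 kcal/mol to -3.9 kcal/mol, a change of 1.0 kcal/mol.

The count for this class covers 156 pairs built from 168 reactions: the median sizes are 2.9 kcal/mol for the shift of a reaction energy and 0.3 kcal/mol for the change of a difference; in eight pairs out of ten the change stays at 0.6 kcal/mol or less; for the 87 pairs that can be ranked in the gas phase, the ranking in the conductor-like model of acetonitrile is the same in 75, reversed in none and too close to call in 12; this pair is part of that count.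

If a further pair from the class is to be judged, the difference in the gas phase serves as the estimate in the conductor-like model of acetonitrile, to within 0.6 kcal/mol eight times out of ten; the ranking is kept in 75 of 87 ranked pairs; single reaction energies are shifted at least twice as much, 2.9 kcal/mol against 0.3 kcal/mol in the median; the accuracy of the continuum model is not what these counts test.

Carried over unchanged, this pair's difference would be off by 1.0 kcal/mol, outside the 0.6 kcal/mol allowed; the ranking is the same both times: the 1-(dimethylcarbamoyl)ethyl member lies lower in the gas phase and in the conductor-like model of acetonitrile.

How often such an estimate holds was counted on some computed cases of the class; for further cases it may hold less often.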